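Take what the forecaster had on the desk: the structures, the bonds that change, the level and the medium. It had no number from the calculation, and neither do you yet. So what can you see? Here is the step as drawn: `CS[C:5](=[S:2])[O:9][C:6]1(C#N)CC[CH2:1]1>>CS[C:5]([SH:2])=[O:9].N#C[C:6]1=[CH:1]CC1`. The step drawn here, read from left to right, is a Chugaev elimination.

Read the left side with me. A four-membered carbon ring holds C6 and C1 side by side. C6 bears the cyano group and O9, and C1 bears H1. O9 is joined to C5, which carries S2 as a double-bonded sulfur and also a second sulfur bearing a methyl group. Now the right side. The former H1 sits on S2, and the ring has kept its four atoms, with a double bond between C1 and C6. Which bonds must change? H1-S2 forms, while H1-C1 and C6-O9 break. C1-C6 rises to a double bond, O9-C5 rises to a double bond, and C5-S2 drops to a single bond. Trace S2, C5, O9, C6, C1 and H1 around and you have a ring of six atoms.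

What would the forecaster make of this? The forecaster reasoned that the tertiary carbon C6 would carry positive character as the oxygen departs and that this would ease the barrier. It expected the cyano group on C6 to work against that effect. The forecaster argued that the carbon ring would hold the reacting atoms in a suitable arrangement at small cost. It expected a price for building a double bond into that ring. The forecaster concluded that these effects would roughly balance and that the barrier would sit somewhat below that of a secondary case. For the geometry, the forecaster assumed that the hydrogen transfer would be about midway at the saddle point. It guessed a stretched H1-C1 and a still long H1-S2. The saddle point should lie near the middle of the path.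

So what does the calculation find? Start with the carbon side of the hydrogen. The optimised structure has H1-C1 at 1.09 Å at the reactant end of the path and H1-C1 at 1.20 Å at the transition state. The forecast of 1.35 Å for H1-C1 turned out 0.15 Å too long. And on the sulfur side? There the path has H1-S2 at 1.35 Å at the product end of the path, and its saddle point has H1-S2 at 1.86 Å at the transition state. The forecast of 1.70 Å for H1-S2 turned out 0.16 Å too short. What of the carbon-oxygen bond? You get C6-O9 at 1.44 Å at the reactant end of the path and C6-O9 at 2.10 Å at the transition state.

Now a common scale: charges are IAO charges and bond orders are Wiberg bond orders in the IAO basis, at B3LYP-D3(BJ)/def2-SVP. At the saddle point you read an H1-S2 bond order of 0.27 at the transition state, with an H1-C1 bond order of 0.64 and a C6-O9 bond order of 0.28 beside it. The ring's other bonds carry a C1-C6 bond order of 1.22, an O9-C5 bond order of 1.49 and a C5-S2 bond order of 1.29. For the charge on the oxygen, you find O9 with a charge of -0.30 e at the reactant end of the path and O9 with a charge of -0.43 e at the transition state.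

And how far has each bond come? H1-S2 has covered 27% of the way to its product bond order, and H1-C1 has covered 31% of the way to its product bond order. C6-O9 has covered 69% of the way to its product bond order. The three forming and breaking bonds have made 42% of their change in bond order on average, with a synchronicity of 0.68 at the transition state. Where, then, does the saddle point lie on the path? The blind forecast that the transition state would be central holds: this is a central transition state. Along the path the bonds change in one stage. Along the path C6-O9 changes before H1-C1.

That leaves the energy. The level is ωB97M-V/def2-TZVP//B3LYP-D3(BJ)/def2-SVP in the gas phase, the energies are given in electronic energy and a barrier is counted from the reactant at its lowest located minimum, unless something else is named. What does the whole step cost? The calculation gives a reaction energy of 11.5 kcal/mol between the separate, relaxed molecules of the two sides, in electronic energy at ωB97M-V/def2-TZVP//B3LYP-D3(BJ)/def2-SVP in the gas phase. How high is the pass on the way there? One set of structures, the saddle point and the minima on both sides as optimised at B3LYP-D3(BJ)/def2-SVP, gives a barrier in electronic energy above the reactant at its lowest located minimum in the gas phase of 32.9 kcal/mol at B3LYP-D3(BJ)/def2-SVP, 44.2 kcal/mol at M06-2X/def2-TZVP, 35.9 kcal/mol at PBE0-D3(BJ)/def2-SVP, 40.1 kcal/mol at ωB97X-D/def2-TZVP and 42.8 kcal/mol at ωB97M-V/def2-TZVP. The blind forecast of 34.0 kcal/mol for the barrier in electronic energy above the reactant at its lowest located minimum at ωB97M-V/def2-TZVP//B3LYP-D3(BJ)/def2-SVP in the gas phase turned out 8.8 kcal/mol too low.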